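The 4-pyridyl member is `O=[C:9]1[CH2:7]/[C:1](=C/c2ccncc2)[O:2]1>>O=[C:9]=[CH2:7].C(c1ccncc1)=[C:1]=[O:2]`, and the trifluoromethoxy member is `O=[C:9]1[CH2:7]/[C:1](=C/OC(F)(F)F)[O:2]1>>O=[C:9]=[CH2:7].FC(F)(F)OC=[C:1]=[O:2]`. One class holds both reactions shown: taken from left to right as drawn, either one is a [2+2] cycloreversion of a 4-alkylidene beta-lactone to two ketenes. The single change between the two structures is the group on the exocyclic alkene carbon: the 4-pyridyl member carries a pyridine ring joined through the ring carbon opposite its nitrogen, and the trifluoromethoxy member carries a trifluoromethoxy group joined through its oxygen. Each left-hand side is one molecule built on a four-membered lactone ring. In this ring C9 is the carbonyl carbon, bonded to O2 and C7, and C1 is bonded to O2 and C7 and holds the exocyclic double bond. Each right-hand side consists of two separate molecules: the unsubstituted ketene, which contains C7 and C9, and a substituted ketene, which contains C1 and O2 and carries the changed group. In both reactions C7-C1 breaks and C9-O2 breaks, and the ring is gone. C7-C9 rises to a double bond, and O2-C1 rises to a double bond. The changed group stands on none of these four atoms. On the left-hand side its carbon is the alkene carbon double-bonded to C1; on the right-hand side that carbon is the ketene carbon double-bonded to C1. On both sides one carbon lies between the group and C1. Gas phase and electronic energy are common to the four reaction energies; reactants and products keep the structures optimised at B3LYP-D3(BJ)/def2-SVP, at whichever level their energy is computed; which member has the lower, that is the more negative, reaction energy is said only for differences above 1.0 kcal/mol; one definition serves both members: right-hand side less left-hand side, taken between the separate, relaxed molecules of the two sides. At B3LYP-D3(BJ)/def2-SVP the 4-pyridyl member shows a reaction energy of 28.1 kcal/mol, the trifluoromethoxy member one of 34.7 kcal/mol; the difference comes to 6.6 kcal/mol, and the lower value belongs to the 4-pyridyl member. At ωB97M-V/def2-TZVP the reaction energy of the 4-pyridyl member is 27.3 kcal/mol and that of the trifluoromethoxy member 34.5 kcal/mol; the 4-pyridyl member's reaction energy is the lower of the two, by 7.2 kcal/mol. The trifluoromethoxy member's reaction energy less the 4-pyridyl member's equals the energy of an exchange on paper, in which the trifluoromethoxy member's reaction runs forwards and the 4-pyridyl member's backwards. On going from B3LYP-D3(BJ)/def2-SVP to ωB97M-V/def2-TZVP the reaction energy of the 4-pyridyl member shifts by -0.8 kcal/mol, the one of the trifluoromethoxy member by -0.2 kcal/mol; with its sign, the difference is +6.6 kcal/mol before and +7.2 kcal/mol after the change, 0.6 kcal/mol apart. From 40 reactions of this class 39 pairs were formed and counted: by size, reaction energies shift by 0.3 kcal/mol in the median and differences change by 0.3 kcal/mol; eight in ten differences change by no more than 0.7 kcal/mol; of 33 pairs with a lower member at B3LYP-D3(BJ)/def2-SVP, that member is still the lower at ωB97M-V/def2-TZVP in 32, the other one in none, and the call is too close in 1; this pair is part of that count. For a pair of the class that was not counted, take the difference at ωB97M-V/def2-TZVP to be its value at B3LYP-D3(BJ)/def2-SVP: within 0.7 kcal/mol of that value eight times out of ten; the ranking is kept in 32 of 33 ranked pairs; here the difference is no steadier than a single reaction energy, whose median shift is 0.3 kcal/mol against 0.3 kcal/mol; what is measured is the change of level, not the error of either level. This pair's own difference changes by 0.6 kcal/mol between the two settings, within the rule's 0.7 kcal/mol; and the 4-pyridyl member keeps the lower reaction energy from B3LYP-D3(BJ)/def2-SVP to ωB97M-V/def2-TZVP.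

How often such an estimate holds was counted on some computed cases of the class; for further cases it may hold less often.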